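`CS(=O)(=O)/[CH:9]=[CH:8]/[CH:5]=[CH2:6].NC(=O)[CH:2]=[CH2:1]`

Two new bonds have to be made: C6-C2 forms and C9-C1 forms. No bond is broken outright. The diene `CS(=O)(=O)/[CH:9]=[CH:8]/[CH:5]=[CH2:6]` carries a methylsulfonyl group on C9 and ends in the methylene carbon C6. The alkene `NC(=O)[CH:2]=[CH2:1]` carries a primary amide group on C2, and C1 is its methylene end.

What happens to the bonds that are already there? In the diene, C6-C5 drops to a single bond and C8-C9 drops to a single bond, while C5-C8 between them rises to a double bond. In the alkene, C2-C1 drops to a single bond. The product `CS(=O)(=O)[C@H:9]1[CH:8]=[CH:5][CH2:6][C@H:2](C(N)=O)[CH2:1]1` is a cyclohexene.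

What does the saddle point look like? There the reacting atoms form a ring of six atoms, with the diene s-cis, and the approach is exo. This structure and the minima on both sides were optimised at B3LYP-D3(BJ)/def2-SVP in the gas phase; every other level named below is a single point on those structures.

How high is the barrier at the level that gave the structures? A convention comes before the answer: what follows is electronic energy at B3LYP-D3(BJ)/def2-SVP in the gas phase wherever nothing else is named, with each barrier counted from the separated molecules. The optimised structures yield a barrier in electronic energy above the separated molecules at B3LYP-D3(BJ)/def2-SVP in the gas phase that comes to 7.2 kcal/mol.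

What do the other levels make of the same structures? With the same functional name comes a barrier in electronic energy above the separated molecules at B3LYP/6-31G(d)//B3LYP-D3(BJ)/def2-SVP in the gas phase that comes to 19.3 kcal/mol. Next stands a barrier in electronic energy above the separated molecules at M06-2X/def2-TZVP//B3LYP-D3(BJ)/def2-SVP in the gas phase that comes to 14.4 kcal/mol. With the same basis set name there is a barrier in electronic energy above the separated molecules at ωB97M-V/def2-TZVP//B3LYP-D3(BJ)/def2-SVP in the gas phase that comes to 15.5 kcal/mol. The remaining level has a barrier in electronic energy above the separated molecules at ωB97X-D/6-311+G(d,p)//B3LYP-D3(BJ)/def2-SVP in the gas phase that comes to 15.0 kcal/mol.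

How does each of these barriers stand against the one obtained at the level of the structures? The levels are taken in the same order. In electronic energy in the gas phase, the change from B3LYP-D3(BJ)/def2-SVP to B3LYP/6-31G(d)//B3LYP-D3(BJ)/def2-SVP raises the barrier, counted from the separated molecules, by 12.1 kcal/mol. In electronic energy in the gas phase, the change from B3LYP-D3(BJ)/def2-SVP to M06-2X/def2-TZVP//B3LYP-D3(BJ)/def2-SVP raises the barrier, counted from the separated molecules, by 7.2 kcal/mol. In electronic energy in the gas phase, the change from B3LYP-D3(BJ)/def2-SVP to ωB97M-V/def2-TZVP//B3LYP-D3(BJ)/def2-SVP raises the barrier, counted from the separated molecules, by 8.3 kcal/mol. In electronic energy in the gas phase, the change from B3LYP-D3(BJ)/def2-SVP to ωB97X-D/6-311+G(d,p)//B3LYP-D3(BJ)/def2-SVP raises the barrier, counted from the separated molecules, by 7.9 kcal/mol.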